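To the forecaster, the first thought on seeing `C[N:3]1[O:6][C:7](N)(O)[O:2]1` was that a ring of four atoms would come apart into two fragments. The ring is made of N3, O6, C7 and O2. N3 carries a methyl group, and C7 carries an amino group and a hydroxyl group. On the way to `C[N:3]=[O:6]` and `N[C:7](O)=[O:2]`, N3-O2 breaks and C7-O6 breaks. N3-O6 rises to a double bond in the nitroso fragment, and C7-O2 rises to a double bond in the fragment that keeps the amino and hydroxyl groups.

The forecaster reasoned that several features should push the barrier down. The forecaster held that opening a small ring should ease the climb. It thought that the single bond between nitrogen and oxygen would be intrinsically weak, and that the lone pairs on its two atoms would repel each other. The forecaster argued that the lone pairs of the amino and hydroxyl groups could feed into the incipient carbonyl group as the bond from carbon to the departing oxygen lengthened. The forecaster assumed that two closed-shell products with strong double bonds would make the step release much energy, and it reasoned that this should bring the barrier down further. Against all this, the forecaster judged that a synchronous splitting of a four-membered ring into two double bonds would be orbitally disfavoured. The forecaster concluded that the barrier should be moderate and that the two breaking bonds would stretch unevenly. It expected the nitrogen-oxygen bond to be the more stretched of the two at the saddle point, with the carbon-oxygen bond expected to be less elongated. Weighing the expected release of energy against bonds that should be partly broken, the forecaster guessed a central transition state.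

The geometry is the place to start. For the closed ring the calculation gives N3-O2 measuring 1.46 Å at the reactant end of the path and C7-O6 measuring 1.45 Å. The saddle point, in which the reacting atoms form a ring of four, shows lengths of 1.67 Å for N3-O2 and 1.86 Å for C7-O6 at the transition state. The saddle point thus does not bear out the guess that the nitrogen-oxygen bond would be the more stretched of the two. It is characterised by a single imaginary frequency of 748i cm-1, and within that mode C7-O6 makes up 64% of the stretching of the two breaking bonds in the imaginary mode.

How far has each bond changed at this point? A convention is needed to answer: the bond orders are of Wiberg's kind, in the IAO basis and the charges are IAO charges, at B3LYP-D3(BJ)/def2-SVP. On this scale the calculation gives a bond order of 0.67 for N3-O2 at the transition state and a bond order of 0.37 for C7-O6. The two bonds that stay in the fragments show a bond order of 1.17 for N3-O6 and a bond order of 1.09 for C7-O2. In terms of progress, N3-O2 stands at 29% of its change in bond order, while C7-O6 stands at 56% of its change in bond order. For the pair, on average the two breaking bonds stand at 43% of their change in bond order. The calculation also gives a synchronicity of 0.68 at the transition state, and along the path the bonds change in one stage.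

The charges tell where electron density goes as the ring opens. On the departing oxygen the calculation gives a charge of -0.38 e on O6 at the reactant end of the path and a charge of -0.51 e on O6 at the transition state. On the carbon that it leaves there is a charge of 0.64 e on C7 at the reactant end of the path and a charge of 0.65 e on C7 at the transition state.

The question of height comes next, and for it a convention is fixed: the level is M06-2X/def2-TZVP//B3LYP-D3(BJ)/def2-SVP in the gas phase and the energies are given in electronic energy, unless something else is named; a barrier is counted from the minimum at the reactant end of the path. The calculation gives a barrier of 21.8 kcal/mol in electronic energy above the minimum at the reactant end of the path at M06-2X/def2-TZVP//B3LYP-D3(BJ)/def2-SVP in the gas phase. Beyond the saddle point the two fragments are reached with a reaction energy of -42.4 kcal/mol in electronic energy between the minima at the two ends of the path at M06-2X/def2-TZVP//B3LYP-D3(BJ)/def2-SVP in the gas phase.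

The guesses can now be taken one by one. On the height of the climb: the blind forecast of 27.0 kcal/mol for the barrier in electronic energy above the minimum at the reactant end of the path at M06-2X/def2-TZVP//B3LYP-D3(BJ)/def2-SVP in the gas phase came out 5.2 kcal/mol too high. On the nitrogen-oxygen distance: the blind forecast of 2.00 Å for N3-O2 at the transition state came out 0.33 Å too long. On the carbon-oxygen distance: the forecast of 1.75 Å for C7-O6 came out 0.11 Å too short, which counts as a hit. On the place of the saddle point along the path: the blind forecast that the transition state would be central holds: the transition state is central.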